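Start with what sits on the reacting atoms. In `Br[c:3]1o[cH:6][cH:2][cH:8]1` the bromine is on C3, next to the ring oxygen, and C6 on the other side of the oxygen carries a hydrogen. In `N#C/[CH:5]=[CH:9]\C#N` each of C5 and C9 bears one cyano group, and the two are cis. The new bonds are C3-C5 and C6-C9, and both form in the same step. C3-C8 and C2-C6 each drop to a single bond, C8-C2 rises to a double bond, and C5-C9 drops to a single bond. The product `N#C[C@H:9]1[C@@H:5](C#N)[C@:3]2(Br)[CH:8]=[CH:2][C@H:6]1O2` keeps the oxygen as a bridge between C3 and C6. The reacting atoms make a ring of six at the saddle point, and the arrangement is exo.

Before any number, the forecast. The forecaster reasoned that the two cyano groups pull electron density out of the alkene and so speed the step up. It thought the bromine would dull the furan slightly through induction, and it expected almost no hindrance to the approach from it. For the reaction energy the forecaster argued that two new sigma bonds replace two pi bonds, but that the furan's lost stabilisation and the bridged bicycle should eat into the gain.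

Convention for these notes: what follows is electronic energy at ωB97M-V/def2-TZVP on geometries from B3LYP-D3(BJ)/def2-SVP in the gas phase wherever nothing else is named, with each barrier counted from the separated molecules. With the partners apart as zero, the calculation gives a barrier in electronic energy above the separated molecules at ωB97M-V/def2-TZVP//B3LYP-D3(BJ)/def2-SVP in the gas phase that comes to 18.0 kcal/mol. The blind forecast of 21.0 kcal/mol for the barrier in electronic energy above the separated molecules at ωB97M-V/def2-TZVP//B3LYP-D3(BJ)/def2-SVP in the gas phase was 3.0 kcal/mol too high. Across the step the energy change is a reaction energy of -13.1 kcal/mol in electronic energy between the separate, relaxed molecules of the two sides at ωB97M-V/def2-TZVP//B3LYP-D3(BJ)/def2-SVP in the gas phase. On that quantity, the blind forecast of -12.0 kcal/mol for the reaction energy in electronic energy between the separate, relaxed molecules of the two sides at ωB97M-V/def2-TZVP//B3LYP-D3(BJ)/def2-SVP in the gas phase was 1.1 kcal/mol too high, which counts as a hit.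

Now the starting point of the count. With the other zero, the same saddle point has a barrier in electronic energy above the complex of the two partners at ωB97M-V/def2-TZVP//B3LYP-D3(BJ)/def2-SVP in the gas phase that comes to 23.6 kcal/mol.

Next the level, same geometries throughout: with the saddle point and the minima on both sides kept as optimised at B3LYP-D3(BJ)/def2-SVP, the barrier in electronic energy above the separated molecules in the gas phase comes to 16.0 kcal/mol at B3LYP-D3(BJ)/def2-SVP, 15.1 kcal/mol at B3LYP-D3(BJ)/6-31G(d), 15.5 kcal/mol at M06-2X/6-31G(d), 18.7 kcal/mol at M06-2X/def2-TZVP and 18.0 kcal/mol at ωB97M-V/def2-TZVP. Against the geometry's own level, going from B3LYP-D3(BJ)/def2-SVP to M06-2X/def2-TZVP//B3LYP-D3(BJ)/def2-SVP, in electronic energy in the gas phase, raises the barrier, counted from the separated molecules, by 2.7 kcal/mol. For the two remaining shifts, going from B3LYP-D3(BJ)/def2-SVP to B3LYP-D3(BJ)/6-31G(d)//B3LYP-D3(BJ)/def2-SVP, in electronic energy in the gas phase, moves the barrier, counted from the separated molecules, by 0.9 kcal/mol, which counts as about the same, and going from B3LYP-D3(BJ)/def2-SVP to M06-2X/6-31G(d)//B3LYP-D3(BJ)/def2-SVP, in electronic energy in the gas phase, moves the barrier, counted from the separated molecules, by 0.5 kcal/mol, which counts as about the same.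

Solvent models come at the end. For acetonitrile, going from the gas phase to a conductor-like polarizable continuum model of acetonitrile at B3LYP-D3(BJ)/def2-SVP, in electronic energy, lowers the barrier, counted from the separated molecules, by 2.9 kcal/mol, and going from the gas phase to the SMD (solvation model based on density) continuum model of acetonitrile at B3LYP-D3(BJ)/def2-SVP, in electronic energy, lowers the barrier, counted from the separated molecules, by 2.6 kcal/mol. For toluene, going from the gas phase to a conductor-like polarizable continuum model of toluene at B3LYP-D3(BJ)/def2-SVP, in electronic energy, lowers the barrier, counted from the separated molecules, by 1.4 kcal/mol, and going from the gas phase to the SMD (solvation model based on density) continuum model of toluene at B3LYP-D3(BJ)/def2-SVP, in electronic energy, moves the barrier, counted from the separated molecules, by 0.2 kcal/mol, which counts as about the same.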